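Each reacting carbon in `N#C[C:1]#[N+:3][O-:4].O=C/[CH:8]=[CH:7]/Cl>>N#C[C:1]1=[N:3][O:4][C@H:7](Cl)[C@H:8]1C=O` carries a group of its own: a cyano group on C1, a chlorine atom on C7 and a formyl group on C8. The first molecule is a nitrile oxide, an unbranched chain of three atoms, C1, N3 and O4, with a triple bond C1-N3, a formal positive charge on N3 and a formal negative charge on O4. The second molecule is a chain of three carbons: the formyl carbon, then C8, then C7. C8 and C7 are joined by a double bond, each of them bears one hydrogen, and the chlorine atom and the formyl group stand trans across that double bond. The carbon-oxygen double bond of the formyl group lies directly next to it. The two ends of the three-atom chain, C1 and O4, add across the two ends of this double bond. Two bonds form, C1-C8 and O4-C7; C1-N3 drops to a double bond and C8-C7 drops to a single bond. The pairing as drawn puts O4 on the carbon that carries chlorine and C1 on the carbon that carries the formyl group. The product therefore holds a five-membered ring, running from C1 to N3, O4, C7, C8 and back to C1. C7 now bears oxygen, chlorine and hydrogen, and C8 bears the formyl group and hydrogen; both are stereocentres as drawn. The cyano group stays on C1, right beside the ring's carbon-nitrogen double bond, and the formal charges on N3 and O4 are gone. At the saddle point, the reacting atoms form a ring of five atoms. How high is the barrier to this ring closure?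

No structure was relaxed in a solvent: each number there rests on single points at the gas-phase geometries and is set against the gas phase; energies are electronic, at B3LYP-D3(BJ)/def2-SVP, the barrier counted from the complex of the two partners; 0.5 kcal/mol or less counts as about the same. For this addition, the calculation gives a barrier of 17.5 kcal/mol in the gas phase. For acetonitrile, the conductor-like model lowers the barrier by 1.8 kcal/mol; SMD lowers it by 2.2 kcal/mol. For toluene, the conductor-like model lowers the barrier by 1.0 kcal/mol; SMD lowers it by 0.7 kcal/mol. Acetonitrile leaves the barrier 0.8 kcal/mol below where toluene leaves it, both in the conductor-like model. By charge is meant the IAO charge. The labelled atoms are, as drawn, C1, N3 and O4 of the nitrile oxide and C7 and C8 of the second molecule; at them C1-C8 and O4-C7 form, C1-N3 drops to a double bond and C8-C7 drops to a single bond. The labelled atoms bear 0.16 e less charge, whatever its sign, at the transition state than at the reactant end of the path. Of every 100 steps computed alike whose labelled atoms bear over 0.10 e less charge, signs aside, at the transition state, acetonitrile in the conductor-like model lowers the barrier in 31, leaves it about the same in 38 and raises it in 31: this step is one of the 31 with the lower barrier; in SMD acetonitrile lowers this step's barrier.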